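Which bonds have to be made and broken in `CO/[CH:6]=[CH:8]\[CH:5]=[CH2:4].FC(F)C[CH:1]=[O:7]>>CO[C@H:6]1[CH:8]=[CH:5][CH2:4][C@H:1](CC(F)F)[O:7]1`? Read the labels and you find two bonds to make: C4-C1 forms, and C6-O7 forms. Does anything break outright? Nothing does, but the drawing changes elsewhere: C1-O7 drops to a single bond, C4-C5 drops to a single bond, C8-C6 drops to a single bond, and C5-C8 rises to a double bond. Now walk round the product, atom by atom. C4, C1, O7, C6, C8 and C5 make up a six-membered ring. O7 sits in that ring between C1 and C6, the methoxy group stands on C6, and the chain with the two fluorines stands on C1. The one carbon-carbon double bond left in the ring lies between C5 and C8.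

As drawn, from left to right, this step is a hetero-Diels-Alder reaction of a diene with a heterodienophile.

Where do the energies come from? The saddle point and the minima on both sides were optimised at B3LYP-D3(BJ)/def2-SVP, and the calculation finds a ring of six reacting atoms at that saddle point, with an endo shape. Every other level you meet today is a single point on those geometries. So you have two open questions. How high is the barrier at the geometry's own level? And how far does that number differ at the other levels?

What follows is electronic energy at B3LYP-D3(BJ)/def2-SVP in the gas phase, with each barrier counted from the separated molecules, wherever nothing else is named. For the climb from the two molecules, the calculation gives a barrier of 13.4 kcal/mol in electronic energy above the separated molecules at B3LYP-D3(BJ)/def2-SVP in the gas phase. And the whole step? Here the computed result is a reaction energy that comes to -34.2 kcal/mol in electronic energy between the separate, relaxed molecules of the two sides at B3LYP-D3(BJ)/def2-SVP in the gas phase.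

Now take one change at a time. What comes out if the functional stays and the basis set changes? You get a barrier of 17.7 kcal/mol in electronic energy above the separated molecules at B3LYP-D3(BJ)/def2-TZVP//B3LYP-D3(BJ)/def2-SVP in the gas phase. With B3LYP-D3(BJ)/def2-SVP as the reference, B3LYP-D3(BJ)/def2-TZVP//B3LYP-D3(BJ)/def2-SVP gives a barrier, counted from the separated molecules, that is 4.3 kcal/mol higher, in electronic energy in the gas phase. For the whole step, the calculation now has a reaction energy that comes to -26.7 kcal/mol in electronic energy between the separate, relaxed molecules of the two sides at B3LYP-D3(BJ)/def2-TZVP//B3LYP-D3(BJ)/def2-SVP in the gas phase.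

Next, hold that basis set and change the functional. What is the barrier now? The answer is a barrier of 15.1 kcal/mol in electronic energy above the separated molecules at PBE0-D3(BJ)/def2-TZVP//B3LYP-D3(BJ)/def2-SVP in the gas phase. With B3LYP-D3(BJ)/def2-SVP as the reference, PBE0-D3(BJ)/def2-TZVP//B3LYP-D3(BJ)/def2-SVP gives a barrier, counted from the separated molecules, that is 1.7 kcal/mol higher, in electronic energy in the gas phase. Across the step, you find a reaction energy that comes to -36.4 kcal/mol in electronic energy between the separate, relaxed molecules of the two sides at PBE0-D3(BJ)/def2-TZVP//B3LYP-D3(BJ)/def2-SVP in the gas phase.

One more functional, still on that basis set: what do you get? Your final barrier is a barrier of 18.9 kcal/mol in electronic energy above the separated molecules at ωB97M-V/def2-TZVP//B3LYP-D3(BJ)/def2-SVP in the gas phase. With B3LYP-D3(BJ)/def2-SVP as the reference, ωB97M-V/def2-TZVP//B3LYP-D3(BJ)/def2-SVP gives a barrier, counted from the separated molecules, that is 5.5 kcal/mol higher, in electronic energy in the gas phase. For the step as a whole, the computed value is a reaction energy that comes to -35.9 kcal/mol in electronic energy between the separate, relaxed molecules of the two sides at ωB97M-V/def2-TZVP//B3LYP-D3(BJ)/def2-SVP in the gas phase.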